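`Oc1ccc([C:7]([S:5][CH2:2][CH:3]=[CH2:8])=[CH2:4])cc1`

One bond to make, C4-C8, and one to break, S5-C2: that is the job in `Oc1ccc([C:7]([S:5][CH2:2][CH:3]=[CH2:8])=[CH2:4])cc1>>Oc1ccc([C:7](=[S:5])[CH2:4][CH2:8][CH:3]=[CH2:2])cc1`. Read the starting material outward from C7. This carbon carries the para-hydroxyphenyl ring, a double bond to the methylene carbon C4 and a single bond to S5. S5 in turn holds an allyl group, whose chain runs from the methylene carbon C2 through C3 to the terminal alkene carbon C8. Laid out in a line, that makes a chain of six atoms: C4, C7, S5, C2, C3, C8, with a carbon-carbon double bond at each end of it. The new bond joins the two ends of that chain, and the bond that breaks sits in its middle. Make those two changes and the rest is bookkeeping. C7-S5 rises to a double bond, so the sulfur ends up as the sulfur of a thioketone on C7. C4-C7 drops to a single bond, and C4 becomes a methylene inside the new chain. C2-C3 rises to a double bond and C3-C8 drops to a single bond, so the alkene of the allyl part has shifted by one position: it stood on C3 and C8, and it now stands on C2 and C3. The allyl group has travelled from S5 to C4, and it is now attached through its other end, C8 in place of C2. The product `[CH2:2]=[CH:3][CH2:8][CH2:4][C:7](=[S:5])c1ccc(O)cc1` is a thioketone with a butenyl chain on C7: C4, C8, C3 and C2 in a row, the alkene at the tip. Start and finish are isomers, with no atom coming in or going out. The hydroxyl group and its ring appear unchanged on both sides of the arrow, the ring still bonded to C7. All six bonds change in the same step, and at the saddle point the reacting atoms form a ring of six atoms, a chair. How high is that saddle point?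

Energies are electronic, at B3LYP-D3(BJ)/def2-SVP; the barrier is counted from the minimum at the reactant end of the path; each number in a solvent rests on single points at the gas-phase geometries and is set against the gas phase; 0.5 kcal/mol or less counts as about the same. The calculation finds a barrier of 18.8 kcal/mol in the gas phase for this rearrangement. For acetonitrile, the conductor-like model lowers the barrier by 0.8 kcal/mol; SMD lowers it by 1.3 kcal/mol. For toluene, the conductor-like model lowers the barrier by 0.3 kcal/mol; SMD lowers it by 0.9 kcal/mol: the first counts as about the same as in the gas phase. Between the two solvents in the conductor-like model the barrier differs by 0.5 kcal/mol, which counts as about the same. By charge is meant the IAO charge. The labelled atoms are the six of the drawn chain, C4, C7, S5, C2, C3 and C8: C4-C8 forms, S5-C2 breaks, C7-S5 rises to a double bond, C2-C3 rises to a double bond, C4-C7 drops to a single bond and C3-C8 drops to a single bond. Signs aside, the labelled atoms bear 0.20 e less charge at the transition state than at the reactant end of the path. Take 100 steps computed alike whose labelled atoms bear over 0.10 e less charge, signs aside, at the transition state: acetonitrile in the conductor-like model lowers the barrier in 31 of them, leaves it about the same in 37 and raises it in 32; this step is among the 31 with the lower barrier; in SMD acetonitrile lowers this step's barrier.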